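How much of the bond making in this step has been done by the time the system crosses the saddle point? Begin with the drawing: `CC(C)[C:1]#[N+:7][O-:3].C/[CH:4]=[N:5]/C>>CC(C)[C:1]1=[N:7][O:3][C@H:4](C)[N:5]1C`.

As drawn, from left to right, this step is a 1,3-dipolar cycloaddition of a nitrile oxide to an imine.

Partner A is `CC(C)[C:1]#[N+:7][O-:3]`, which bears C1, O3 and N7, and partner B is `C/[CH:4]=[N:5]/C`, which bears C4 and N5. On partner A, an isopropyl group sits on C1, and C1 is drawn with a triple bond to N7. N7 carries a formal positive charge and O3 a formal negative one. On partner B, a methyl group sits on C4 and another on N5, and those two atoms share a double bond.

Two bonds have to form, C1-N5 and O3-C4, and the drawing shows none breaking. N5-C4 drops to a single bond. C1-N7 is drawn triple on the left and double on the right. The product is a ring of five atoms. Two things are open from the drawing alone. Do the two new bonds arise in one stage, or does an intermediate separate them? And what does the saddle point look like?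

To begin with, is it a genuine saddle point? The calculation finds a single imaginary frequency of 372i cm-1. The optimised structure has C1-N5 at 2.02 Å and O3-C4 at 2.43 Å at the transition state. The finished ring has a C1-N5 distance of 1.39 Å at the product end of the path and an O3-C4 distance of 1.42 Å.

Distances alone leave open how much bonding exists at that point. The bond orders are of Wiberg's kind, in the IAO basis, at B3LYP-D3(BJ)/def2-SVP. The saddle point carries a bond order of 0.33 for C1-N5 at the transition state and a bond order of 0.17 for O3-C4. How far has each new bond come? C1-N5 has covered 30% of the way to its product bond order, and O3-C4 has covered 18% of the way to its product bond order. Along the path O3-C4 lags behind C1-N5. Which of the two carries the motion across the saddle point? Of the stretching of the two forming bonds in the imaginary mode, C1-N5 makes up 76%.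

What of the intermediate? Along the path the bonds change in one stage. And where does the saddle point lie between the two ends? On average the two forming bonds stand at 24% of their change in bond order at the transition state, and the transition state is early.

Only now comes the height of the step. Energies are given in electronic energy at ωB97M-V/def2-TZVP//B3LYP-D3(BJ)/def2-SVP in the gas phase and a barrier is counted from the complex of the two partners, unless something else is named. The calculation gives a 16.3 kcal/mol barrier at ωB97M-V/def2-TZVP//B3LYP-D3(BJ)/def2-SVP in the gas phase, in electronic energy, above the complex of the two partners.

What does each partner pay to be bent into shape, and what comes back from their contact? The 20.0 kcal/mol of electronic energy to distort partner A, the 2.8 kcal/mol of electronic energy to distort partner B and the electronic interaction energy of -16.8 kcal/mol between them add up to the barrier of 6.0 kcal/mol in electronic energy above the separated molecules at B3LYP-D3(BJ)/def2-SVP in the gas phase.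

Which pairing of frontier orbitals lies closer in energy? The gap from the HOMO of partner B to the LUMO of partner A at B3LYP-D3(BJ)/def2-SVP, 7.3 eV, is larger than the gap from the HOMO of partner A to the LUMO of partner B at B3LYP-D3(BJ)/def2-SVP, 6.9 eV.

Where does the step end? The two ends of the path are linked by a -39.8 kcal/mol reaction energy at ωB97M-V/def2-TZVP//B3LYP-D3(BJ)/def2-SVP in the gas phase, in electronic energy, between the minima at the two ends of the path.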